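Let us put the step on the board and begin with the bonds: `CC/[CH:3]=[N+:7](/C)[O-:8].C1CC1[CH:9]=[CH2:6]>>CC[C@H:3]1[N:7](C)[O:8][C@@H:9](C2CC2)[CH2:6]1`. Two bonds form, C3-C6 and O8-C9. In the same step C3-N7 drops to a single bond, and C6-C9 drops to a single bond. Now the atoms around them. C3 carries an ethyl group, and N7 carries a methyl group and a formal positive charge. O8 bears a formal negative charge. In the other partner, C9 carries the cyclopropyl group and C6 is a methylene end. The product has no formal charges left, and we can count a five-membered ring in it, with nitrogen bonded to oxygen.

As drawn, from left to right, this step is a 1,3-dipolar cycloaddition of a nitrone to an alkene.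

We take the saddle point and the minima on both sides from optimisations at B3LYP-D3(BJ)/def2-SVP, and this saddle point has the exo shape. Every other level we look at today is a single point on those geometries. So we have three questions on the board. How high is the barrier? How much energy comes out of the step as a whole? And how far do these two numbers differ from level to level?

For what comes next, energies are given in electronic energy at B3LYP-D3(BJ)/def2-SVP in the gas phase and a barrier is counted from the separated molecules, unless something else is named. The calculation gives a barrier that comes to 8.5 kcal/mol in electronic energy above the separated molecules at B3LYP-D3(BJ)/def2-SVP in the gas phase. For the step as a whole we write down a -29.7 kcal/mol reaction energy in electronic energy between the separate, relaxed molecules of the two sides at B3LYP-D3(BJ)/def2-SVP in the gas phase.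

We leave the structures as they stand and take the next level on our list. Here we find a barrier that comes to 7.4 kcal/mol in electronic energy above the separated molecules at PBE0-D3(BJ)/def2-SVP//B3LYP-D3(BJ)/def2-SVP in the gas phase. Beside it we note a -36.9 kcal/mol reaction energy in electronic energy between the separate, relaxed molecules of the two sides at PBE0-D3(BJ)/def2-SVP//B3LYP-D3(BJ)/def2-SVP in the gas phase. Going from B3LYP-D3(BJ)/def2-SVP to PBE0-D3(BJ)/def2-SVP//B3LYP-D3(BJ)/def2-SVP, in electronic energy in the gas phase, lowers the barrier, counted from the separated molecules, by 1.1 kcal/mol.

One level remains, and we put the same questions to it. For the saddle point, the computed result is a barrier that comes to 13.5 kcal/mol in electronic energy above the separated molecules at ωB97X-D/6-311+G(d,p)//B3LYP-D3(BJ)/def2-SVP in the gas phase. For the two ends of the step, we have a -31.3 kcal/mol reaction energy in electronic energy between the separate, relaxed molecules of the two sides at ωB97X-D/6-311+G(d,p)//B3LYP-D3(BJ)/def2-SVP in the gas phase. Going from B3LYP-D3(BJ)/def2-SVP to ωB97X-D/6-311+G(d,p)//B3LYP-D3(BJ)/def2-SVP, in electronic energy in the gas phase, raises the barrier, counted from the separated molecules, by 5.0 kcal/mol.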